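Read as drawn, `FC(F)(F)[C:6]1=[C:9](c2ccccn2)[C:4](=[O:3])[C:5](=[O:8])[O:10]1>>[O+:8]#[C-:5].FC(F)(F)[C:6](=[O:10])[C:9](c1ccccn1)=[C:4]=[O:3]` starts from a five-membered ring made up of O10, C5, C4, C9 and C6. Two carbonyl groups sit next to each other in that ring: C5 carries O8 and is bonded to the ring oxygen O10, and its neighbour C4 carries O3. Next to C4 stands C9, which bears a pyridine ring joined through the carbon beside the pyridine nitrogen. C6 stands between C9 and O10 and bears the trifluoromethyl group, and C6 and C9 share the double bond of the ring. On the right of the arrow, C5 and O8 stand alone as carbon monoxide, and the second product is an open chain in which C9 still holds the pyridine ring, C6 still holds the trifluoromethyl group, and O3 stays on C4. As drawn, from left to right, this step is a loss of carbon monoxide from a furan-2,3-dione to an alpha-oxoketene.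

Two bonds break as drawn, O10-C5 and C5-C4, and both end at C5. Of the three neighbours of C5 in the drawing, only O8 remains with it on the right. In the drawing of the second product, O10-C6 rises to a double bond, C4-C9 rises to a double bond, and C9-C6 drops to a single bond; in the carbon monoxide, C5-O8 rises to a triple bond.

Throughout, energies are given in electronic energy at B3LYP-D3(BJ)/def2-SVP in the gas phase, unless something else is named, and a barrier is counted from the minimum at the reactant end of the path. Further, by bond order is meant the Wiberg bond order in the IAO basis. The bonds to look at are O10-C5 and C5-C4: 25% into the stretch of the path in which the bonds change, the electronic energy at B3LYP-D3(BJ)/def2-SVP in the gas phase stands at 23.0 kcal/mol above the minimum at the reactant end of the path; O10-C5 is 1.87 Å long (bond order 0.45), C5-C4 is 1.75 Å long (0.70). Do those two bonds change together or one after the other? Along the path C5-C4 lags behind O10-C5. In the calculation, O10-C5 reaches half of its change at 23% of the stretch of the path in which the bonds change, while C5-C4 reaches half of its change at 44% of that stretch.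

Where does the transition state lie on this path? The transition state comes at 50% of that stretch. Judged by how far the bond changes have come, the transition state is late. At the transition state, C5-C4 is less advanced than O10-C5. How high is that saddle point? The calculation gives a barrier of 29.8 kcal/mol in electronic energy above the minimum at the reactant end of the path at B3LYP-D3(BJ)/def2-SVP in the gas phase. Beside it stands a barrier of 27.8 kcal/mol in electronic energy above the minimum at the reactant end of the path at ωB97M-V/def2-TZVP//B3LYP-D3(BJ)/def2-SVP in the gas phase.

The atoms to look at again are C5, O10 and C4: 97% into the stretch of the path in which the bonds change, the electronic energy at B3LYP-D3(BJ)/def2-SVP in the gas phase stands at 25.3 kcal/mol above the minimum at the reactant end of the path; O10-C5 is 2.51 Å long (bond order 0.06), C5-C4 is 2.66 Å long (0.06). At 97% of that stretch the path is not yet at its end: the energy there lies 6.1 kcal/mol above the minimum at the product end of the path. The step carries a 19.2 kcal/mol reaction energy in electronic energy between the minima at the two ends of the path at B3LYP-D3(BJ)/def2-SVP in the gas phase. B3LYP-D3(BJ)/def2-SVP puts this step's reaction energy too high: on the same geometries ωB97M-V/def2-TZVP gives +11.0 kcal/mol.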